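Notes on one pair. The cyclopentyl member is `CO[C:5]([O:6][CH2:7][C:9](C1CCCC1)=[CH2:1])=[S:2]>>CO[C:5](=[O:6])[S:2][CH2:1][C:9](C1CCCC1)=[CH2:7]`, and the phenyl member is `CO[C:5]([O:6][CH2:7][C:9](c1ccccc1)=[CH2:1])=[S:2]>>CO[C:5](=[O:6])[S:2][CH2:1][C:9](c1ccccc1)=[CH2:7]`.

The two reactions shown share their class: either one, taken from left to right as drawn, is a [3,3] rearrangement of an O-allylic thiono compound to the S-allylic thiolo compound, drawn as one step.

Both members share the labelled atoms S2, C5, O6, C7, C9 and C1, and the same bond changes among them, so one account covers the two. On the left-hand side of each, C5 carries a methoxy group, a double bond to S2 and a single bond to O6. O6 is joined to the methylene carbon C7, C7 to C9, and C9 by a double bond to the terminal methylene carbon C1. On the right-hand side, C5 has a double bond to O6 and a single bond to S2. S2 is joined to the methylene carbon C1, C1 to C9, and C9 by a double bond to the terminal methylene carbon C7. The S2-C1 bond forms, and the O6-C7 bond breaks. C5-O6 rises to a double bond, and so does C7-C9. S2-C5 drops to a single bond, and so does C9-C1. The one changed group is the substituent on C9: a cyclopentyl ring in the cyclopentyl member, a phenyl ring in the phenyl member. On each side it sits directly on C9, an atom whose bonds change, and next to C1 and C7.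

Both reaction energies are defined alike: the difference between the reactant and the product, each at its lowest located minimum, with the left-hand side subtracted; reaction energies are ranked with their signs, the more negative being the lower, and not ranked at 1.0 kcal/mol or less apart; the same structures, those optimised in the gas phase, are used in both media; only the medium changes; the reaction energies stay electronic and at B3LYP-D3(BJ)/def2-SVP.

The cyclopentyl member's reaction energy in the gas phase amounts to -14.1 kcal/mol, the phenyl member's to -15.3 kcal/mol: the phenyl member is lower in reaction energy by 1.2 kcal/mol.

For the reaction energy in a conductor-like polarizable continuum model of acetonitrile the calculation returns -14.0 kcal/mol for the cyclopentyl member and -15.3 kcal/mol for the phenyl member, so that the phenyl member lies 1.3 kcal/mol lower.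

The difference, the phenyl member's reaction energy less the cyclopentyl member's, is what a formal exchange would cost or give: the phenyl member's reaction forwards together with the cyclopentyl member's backwards.

The step from the gas phase to the conductor-like model of acetonitrile changes the reaction energy of the cyclopentyl member by +0.1 kcal/mol and that of the phenyl member by 0.0 kcal/mol; the difference between the two changes by 0.1 kcal/mol, from -1.2 kcal/mol to -1.3 kcal/mol.

For this class the count runs over 143 pairs, which draw on 121 reactions: by size, reaction energies shift by 0.4 kcal/mol in the median and differences change by 0.3 kcal/mol; eight in ten differences change by no more than 0.6 kcal/mol; of 64 pairs with a lower member in the gas phase, that member is still the lower in the conductor-like model of acetonitrile in 52, the other one in none, and the call is too close in 12; that count includes this pair.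

On a further pair from this class, the difference in the gas phase serves as the estimate in the conductor-like model of acetonitrile, to within 0.6 kcal/mol eight times out of ten; the ranking is kept in 52 of 64 ranked pairs; one reaction energy alone shifts by 0.4 kcal/mol in the median, more than the 0.3 kcal/mol of a difference but short of double; agreement between the two settings is counted; the accuracy of the continuum model is a separate matter.

In this pair the difference changes by 0.1 kcal/mol, within the rule's 0.6 kcal/mol; the ranking is the same both times: the phenyl member lies lower in the gas phase and in the conductor-like model of acetonitrile.

How often such an estimate holds was counted on some computed cases of the class; for further cases it may hold less often.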